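When you say "the barrier" of this addition, which number do you mean?

Take the drawing first: `C[C:2]#[C:1]C.CC[S:9][OH:6]>>CC[S@@:9](/[C:1](C)=[CH:2]/C)=[O:6]`. C1 and C2 are the two carbons of the triple bond, and each carries a methyl group. S9 bears an ethyl group and O6, and O6 bears H6. Reading across, C2-H6 forms, C1-S9 forms and O6-H6 breaks. C2-C1 is drawn triple on the left and double on the right, and S9-O6 goes from single to double. The step drawn here, read from left to right, is a syn addition of a sulfenic acid to an alkyne over five centres, giving the vinyl sulfoxide.

So your question splits in two. How high is the saddle point between these two ends? And how many correct numbers can that one saddle point carry?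

We need a convention: here the level is ωB97M-V/def2-TZVP//B3LYP-D3(BJ)/def2-SVP in the gas phase, energies are told in electronic energy and a barrier is measured from the separated molecules, save where something else is named. On that footing the step has a 17.1 kcal/mol barrier at ωB97M-V/def2-TZVP//B3LYP-D3(BJ)/def2-SVP in the gas phase, in electronic energy, above the separated molecules.

Now keep the structures and change the kind of energy, one term at a time. The zero-point correction brings a 15.7 kcal/mol barrier at ωB97M-V/def2-TZVP//B3LYP-D3(BJ)/def2-SVP in the gas phase, in electronic energy with zero-point energy, above the separated molecules. Enthalpy gives a 14.9 kcal/mol barrier at ωB97M-V/def2-TZVP//B3LYP-D3(BJ)/def2-SVP in the gas phase, in enthalpy, above the separated molecules. Next comes free energy, with a 27.9 kcal/mol barrier at ωB97M-V/def2-TZVP//B3LYP-D3(BJ)/def2-SVP in the gas phase, in free energy (harmonic, 1 atm), above the separated molecules. The Grimme treatment of the low modes gives a 27.6 kcal/mol barrier at ωB97M-V/def2-TZVP//B3LYP-D3(BJ)/def2-SVP in the gas phase, in free energy (low modes after Grimme, 1 atm), above the separated molecules.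

The standard state of a dissolved species is the reference concentration at which its free energy is quoted, whereas a gas is referred to a pressure. On the molar scale, the harmonic treatment gives a 26.0 kcal/mol barrier at ωB97M-V/def2-TZVP//B3LYP-D3(BJ)/def2-SVP in the gas phase, in free energy (harmonic, 1 M), above the separated molecules. The Grimme treatment on that scale gives a 25.7 kcal/mol barrier at ωB97M-V/def2-TZVP//B3LYP-D3(BJ)/def2-SVP in the gas phase, in free energy (low modes after Grimme, 1 M), above the separated molecules.

Now return to electronic energy and change the functional on the same geometries. With the saddle point and the minima on both sides kept as optimised at B3LYP-D3(BJ)/def2-SVP, the barrier in electronic energy above the separated molecules in the gas phase comes to 11.2 kcal/mol at B3LYP-D3(BJ)/def2-SVP, 17.5 kcal/mol at B3LYP/6-31G(d), 18.1 kcal/mol at M06-2X/def2-TZVP, 9.7 kcal/mol at PBE0-D3(BJ)/def2-TZVP and 17.1 kcal/mol at ωB97M-V/def2-TZVP.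

Each of these can also be set against the geometry's own level. For the first comparison, from B3LYP-D3(BJ)/def2-SVP to B3LYP/6-31G(d)//B3LYP-D3(BJ)/def2-SVP the barrier, counted from the separated molecules, rises by 6.3 kcal/mol; both barriers are in electronic energy in the gas phase. For the second, from B3LYP-D3(BJ)/def2-SVP to M06-2X/def2-TZVP//B3LYP-D3(BJ)/def2-SVP the barrier, counted from the separated molecules, rises by 6.9 kcal/mol; both barriers are in electronic energy in the gas phase. For the third, from B3LYP-D3(BJ)/def2-SVP to PBE0-D3(BJ)/def2-TZVP//B3LYP-D3(BJ)/def2-SVP the barrier, counted from the separated molecules, falls by 1.5 kcal/mol; both barriers are in electronic energy in the gas phase.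

Solvent comes last, with two continuum models for each of two solvents. With the first model, going from the gas phase to a conductor-like polarizable continuum model of acetonitrile at B3LYP-D3(BJ)/def2-SVP, in electronic energy, raises the barrier, counted from the separated molecules, by 2.7 kcal/mol. With the second, going from the gas phase to the SMD (solvation model based on density) continuum model of acetonitrile at B3LYP-D3(BJ)/def2-SVP, in electronic energy, raises the barrier, counted from the separated molecules, by 3.3 kcal/mol. Turning to the other solvent, going from the gas phase to a conductor-like polarizable continuum model of toluene at B3LYP-D3(BJ)/def2-SVP, in electronic energy, raises the barrier, counted from the separated molecules, by 1.7 kcal/mol. With its second model, going from the gas phase to the SMD (solvation model based on density) continuum model of toluene at B3LYP-D3(BJ)/def2-SVP, in electronic energy, raises the barrier, counted from the separated molecules, by 2.2 kcal/mol.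

That leaves the far end of the path, the sulfoxide itself.

The step has a -20.5 kcal/mol reaction energy at ωB97M-V/def2-TZVP//B3LYP-D3(BJ)/def2-SVP in the gas phase, in electronic energy, between the minima at the two ends of the path.

The geometry's level gives a -12.8 kcal/mol reaction energy at B3LYP-D3(BJ)/def2-SVP in the gas phase, in electronic energy, between the minima at the two ends of the path.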